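In `[N-:6]=[N+:1]=[O:2].C[C:3](C)=[CH:5]C1CCC1>>C[C:3]1(C)[O:2][N:1]=[N:6][C@H:5]1C1CCC1` the bonds I have to make are O2-C3 and N6-C5. As drawn, nothing comes apart completely: O2-N1 drops to a single bond, and C3-C5 drops to a single bond. O2 is the oxygen end of the small molecule, N6 is its nitrogen end, and N1 sits between them. On the alkene, C3 carries the two methyl groups, while C5 carries one hydrogen and the four-membered carbon ring. That carbon ring comes through unchanged. The new ring in the product has five atoms: C3, O2, N1, N6 and C5.

The step drawn here, read from left to right, is a 1,3-dipolar cycloaddition of nitrous oxide to an alkene.

The number I look for on any step I plan to run is the barrier, and a barrier always belongs to some level of theory. The structures here come from an optimisation at B3LYP-D3(BJ)/def2-SVP: the saddle point, where the reacting atoms form a ring of five atoms, and the minima on both sides. Every other level is a single point on those geometries. Two questions are open. How high is the barrier at each level? And what does each level make of the reaction energy?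

Unless the sentence names something else, read every energy as electronic energy at B3LYP-D3(BJ)/def2-SVP in the gas phase and every barrier as measured from the separated molecules. On the optimised structures themselves, the calculation gives a barrier of 21.6 kcal/mol in electronic energy above the separated molecules at B3LYP-D3(BJ)/def2-SVP in the gas phase. Changing only the basis set, the single points come to a barrier of 19.8 kcal/mol in electronic energy above the separated molecules at B3LYP-D3(BJ)/6-31G(d)//B3LYP-D3(BJ)/def2-SVP in the gas phase. A different functional on a different basis set brings a barrier of 26.3 kcal/mol in electronic energy above the separated molecules at ωB97X-D/6-311+G(d,p)//B3LYP-D3(BJ)/def2-SVP in the gas phase. That same functional on the fourth basis set here gives a barrier of 30.1 kcal/mol in electronic energy above the separated molecules at ωB97X-D/def2-TZVP//B3LYP-D3(BJ)/def2-SVP in the gas phase.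

Now the other end of the step, the product against the separated starting molecules. The geometry's own level has a -10.0 kcal/mol reaction energy in electronic energy between the separate, relaxed molecules of the two sides at B3LYP-D3(BJ)/def2-SVP in the gas phase. In the same order of levels, next comes a -14.2 kcal/mol reaction energy in electronic energy between the separate, relaxed molecules of the two sides at B3LYP-D3(BJ)/6-31G(d)//B3LYP-D3(BJ)/def2-SVP in the gas phase. Then come a -14.5 kcal/mol reaction energy in electronic energy between the separate, relaxed molecules of the two sides at ωB97X-D/6-311+G(d,p)//B3LYP-D3(BJ)/def2-SVP in the gas phase and a -10.8 kcal/mol reaction energy in electronic energy between the separate, relaxed molecules of the two sides at ωB97X-D/def2-TZVP//B3LYP-D3(BJ)/def2-SVP in the gas phase.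

How far does each single point stand from the barrier on the optimised structures? Taking the levels in the same order again, for the basis set change, with B3LYP-D3(BJ)/def2-SVP as the reference, B3LYP-D3(BJ)/6-31G(d)//B3LYP-D3(BJ)/def2-SVP gives a barrier, counted from the separated molecules, that is 1.8 kcal/mol lower, in electronic energy in the gas phase. For the next single point, with B3LYP-D3(BJ)/def2-SVP as the reference, ωB97X-D/6-311+G(d,p)//B3LYP-D3(BJ)/def2-SVP gives a barrier, counted from the separated molecules, that is 4.7 kcal/mol higher, in electronic energy in the gas phase. And for the last one, with B3LYP-D3(BJ)/def2-SVP as the reference, ωB97X-D/def2-TZVP//B3LYP-D3(BJ)/def2-SVP gives a barrier, counted from the separated molecules, that is 8.5 kcal/mol higher, in electronic energy in the gas phase.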